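Which bonds have to be made and broken in `C[C:2]#[N+:4][C-:8](c1ccc(Br)cc1)[CH:5]=[CH2:1]>>C[C:2]1=[N:4][C:8](c2ccc(Br)cc2)=[CH:5][CH2:1]1`, and what barrier belongs to this step? As drawn, from left to right, this step is a 1,5-electrocyclisation of a C-vinyl nitrile ylide.

C2-C1 is the one bond to be made; no bond is broken outright, and the other changes are changes of bond order. C2-N4 is drawn as a triple bond in the reactant and drops to a double bond. C5-C1 is the double bond of the vinyl group and drops to a single bond. C8-C5 is the single bond that joins the vinyl group to the ylide carbon, and it rises to a double bond. C8-N4 is drawn as a single bond on both sides.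

The reactant is an open chain of five reacting atoms in the sequence C2, N4, C8, C5, C1, with C2 and C1 at its two ends. C2 carries a methyl group and is joined to N4, which bears the formal positive charge. C8 bears the formal negative charge and carries a para-bromophenyl group besides its bonds to N4 and C5. C5 bears one hydrogen, and C1 is a methylene end with two hydrogens.

The product is a neutral five-membered ring, closed by the new bond C2-C1. In it C2 bears the methyl group and a double bond to N4, C8 bears the para-bromophenyl group and a double bond to C5, and C1 is a ring methylene between C2 and C5.

Geometries from B3LYP-D3(BJ)/def2-SVP; on them electronic energies in the gas phase, barriers from the reactant at its lowest located minimum. -0.8 kcal/mol: by so much this step's barrier moves from B3LYP/def2-SVP, 12.2 kcal/mol, to B3LYP-D3(BJ)/def2-SVP, 11.4 kcal/mol. Its class, 66 steps computed alike, has a median of -0.8 kcal/mol for that change, with eight of ten from -1.5 kcal/mol to -0.2 kcal/mol: this step lies inside that span. Add the class's median to a barrier at B3LYP/def2-SVP: in eight of ten or more of these steps the sum lay within 0.7 kcal/mol of the barrier at B3LYP-D3(BJ)/def2-SVP; on a next step of the class allow for as much. For this step the sum is 11.4 kcal/mol and the barrier at B3LYP-D3(BJ)/def2-SVP 11.4 kcal/mol: 0.0 kcal/mol apart, within the allowance; with nothing added the two barriers lie 0.8 kcal/mol apart; this step is itself among the 66 steps counted.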